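What stays the same? Both reactants hold a four-membered ring of one oxygen and three carbons, with two methyl groups on one ring carbon and a double bond between the other two ring carbons. The 3-furyl member reacts as `C[C:2]1(C)[O:3][CH:9]=[C:1]1c1ccoc1>>C[C:2](C)=[C:1](c1ccoc1)[CH:9]=[O:3]`, and the propanoyl member as `CCC(=O)[C:1]1=[CH:9][O:3][C:2]1(C)C>>CCC(=O)[C:1]([CH:9]=[O:3])=[C:2](C)C`. The labels mark the same ring positions in both drawings. In each reaction O3-C2 breaks and the ring opens. O3-C9 rises to a double bond, C1-C2 rises to a double bond, and C9-C1 drops to a single bond. C9 ends as the carbon of an aldehyde group on C1.

What differs is the group on C1: a 3-furyl ring in one member, a propanoyl group joined through its carbonyl carbon in the other. C1 is neither end of the breaking bond. It stands next to C2, which is one end of it, and the varied group shares no atom with O3-C2.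

Does a group in that position reach the reaction at all? What has to be known is plain enough. How high is the barrier in each member? What does each transition state look like? Where does each path end?

An answer about barriers needs a convention: energies are given in electronic energy at ωB97M-V/def2-TZVP//B3LYP-D3(BJ)/def2-SVP in the gas phase, unless something else is named, and a barrier is counted from the reactant at its lowest located minimum. Set side by side, from the propanoyl member to the 3-furyl member the barrier in electronic energy above the reactant at its lowest located minimum at ωB97M-V/def2-TZVP//B3LYP-D3(BJ)/def2-SVP in the gas phase goes up by 5.1 kcal/mol, from 23.5 kcal/mol to 28.6 kcal/mol.

A barrier alone tells nothing about the structure at the top of the path, and the sceptic looks there next. The bond to examine is O3-C2, the one that breaks, with its C2 end next to the varied group. Bond orders are Wiberg bond orders in the IAO basis, at B3LYP-D3(BJ)/def2-SVP. How much of its change has O3-C2 made at each transition state? In the calculation, the share of its change in bond order that O3-C2 has made at the transition state of the 3-furyl member, 56%, is smaller than that at the transition state of the propanoyl member, 63%.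

Where along the path does each saddle point stand? The transition state of the 3-furyl member is central, while the transition state of the propanoyl member is late.

There remains the far end of the path: where does each product lie against its reactant? The reaction energy in electronic energy between the reactant and the product, each at its lowest located minimum at ωB97M-V/def2-TZVP//B3LYP-D3(BJ)/def2-SVP in the gas phase for the propanoyl member, -12.9 kcal/mol, is higher than that for the 3-furyl member, -17.1 kcal/mol.

The sceptic returns to the barriers for one last check. The barrier in electronic energy above the reactant at its lowest located minimum at B3LYP-D3(BJ)/def2-SVP in the gas phase for the 3-furyl member, 25.1 kcal/mol, is higher than that for the propanoyl member, 19.7 kcal/mol.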